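The forecaster could see the structures, the bonds that change and what was asked. It could see no number of the calculation. I write the reaction out as it stood: `C(c1ccccc1)(c1ccccc1)=CC[N:7]1CCCCC1.C[CH2:5][Br:3]>>c1(ccccc1)C(=CC[N+:7]1(CCCCC1)[CH2:5]C)c1ccccc1.[Br-:3]`. The step is a halide displacement at carbon by a tertiary amine. On the left stand the substrate and the bromoethane, both neutral. The substrate carries a six-membered ring and an arm with two phenyl groups. On the right stand a cation and bromide. N7-C5 forms. C5-Br3 breaks.

I retell the forecast now. The forecaster reasoned that two neutral partners must become two ions. It reasoned that only the attraction between those ions and the polarisability of the large substrate would stabilise that charge. The forecaster thought that bromide would leave well and that the weak carbon-bromine bond would lower the barrier. The forecaster judged that a nitrogen with three alkyl arms would be a strong nucleophile. It argued that the methyl on C5 would meet the ring hydrogens and cost energy. The forecaster concluded that this contact would hold N7 back from C5. The forecaster expected N7-C5 to stay longer than a finished bond at the saddle point. It reasoned that C5-Br3 would need a strong stretch before bromide could go. It guessed one value for the barrier and one length for each of these bonds.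

Now the calculation. The neural network potential OrbMol v2 produced the energies and coordinates. My footing for the energies: counting starts at the complex of both partners, in gas-phase free energy (298 K and 1 atm, low modes treated after Grimme), unless said otherwise.

How high is the climb? The calculation gives a barrier that comes to 27.9 kcal/mol. The blind guess of 27.0 kcal/mol for the barrier came out 0.9 kcal/mol too low. The path was followed from a single starting conformer.

What does the transition state look like? The optimised structure shows N7-C5-Br3 at 159° at the transition state. Next I ask how far each bond has changed. For that, GFN2-xTB gave both the charges and the Wiberg bond orders. I find N7-C5 with a bond order of 0.34 in the transition structure and C5-Br3 with a bond order of 0.52.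

Then I take the two partners as wholes. The substrate has given up charge at the transition state, and the bromoethane has taken up charge at the transition state.

Now the lengths, with the breaking bond next. I read C5-Br3 measuring 1.96 Å in the path's first minimum. Against that I set C5-Br3 measuring 2.54 Å at the transition state. The forecast of 2.55 Å for C5-Br3 came out 0.01 Å too long.

The forming bond remains. I take N7-C5 measuring 1.52 Å in the path's last minimum as the finished bond. Beside it I set N7-C5 measuring 2.02 Å in the transition structure. The forecast of 2.05 Å for N7-C5 proved 0.03 Å too long. The potential imitates ωB97M-V in def2-TZVPD.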